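Look at the groups around the reacting atoms in `C[C:5](=[CH2:1])[C:8](c1ccc(F)cc1)=[N+:9]=[N-:7]>>C[C:5]1=[C:8](c2ccc(F)cc2)[N:9]=[N:7][CH2:1]1`. C5 carries a methyl group and is doubly bonded to the methylene end, C1. C8 is joined to C5 by a single bond, and it carries the para-fluorophenyl ring and the diazo group. In that diazo group N9 bears a formal plus charge and the outer nitrogen, N7, a formal minus charge. Now count along the chain from C1: you pass C5, C8 and N9 and arrive at N7. On the left of the arrow, C1 and N7 are the two ends of this open chain, and they are unbonded.

On the right of the arrow you see a five-membered ring. Its members are C1, C5, C8, N9 and N7, and you will find no formal charge on the nitrogens any more. The methyl group is still on C5, and the fluorophenyl ring is still on C8. C1 has two hydrogens on both sides of the arrow.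

The step drawn here, read from left to right, is a 1,5-electrocyclisation of a vinyldiazo compound to a 3H-pyrazole.

Now read the two sides against each other. C1-N7 is the new bond, and it closes the ring. C1-C5 and C8-N9 drop to single bonds, and C5-C8 rises to a double bond.

Let us walk along the path. Throughout, energies are given in electronic energy at B3LYP-D3(BJ)/def2-SVP in the gas phase, unless something else is named, and a barrier is counted from the minimum at the reactant end of the path. Likewise, by bond order is meant the Wiberg bond order in the IAO basis, by charge the IAO charge.

Keep your eye on the atoms C1 and N7. 26% into the stretch of the path in which the bonds change, the electronic energy at B3LYP-D3(BJ)/def2-SVP in the gas phase stands at 19.9 kcal/mol above the minimum at the reactant end of the path; C1-N7 is 2.37 Å long (bond order 0.23).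

Where does the transition state lie? The transition state comes at 42% of the stretch of the path in which the bonds change.

How high is that saddle point? The climb comes out as a 22.4 kcal/mol barrier in electronic energy above the minimum at the reactant end of the path at B3LYP-D3(BJ)/def2-SVP in the gas phase. Right beside it stands a 23.5 kcal/mol barrier in electronic energy above the minimum at the reactant end of the path at ωB97M-V/def2-TZVP//B3LYP-D3(BJ)/def2-SVP in the gas phase.

How far has the bond change come at that saddle point? Judged by how far the bond change has come at the transition state, 37% (under 40% early, over 60% late), the transition state is early; the per cent of the stretch says where it lies on the way, which is another measure.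

And where on the way does the new bond reach the middle of its change? C1-N7 reaches half of its change at 50% of the stretch of the path in which the bonds change.

The path has a single stage.

Stay with C1 and N7 once more. 99% into the stretch of the path in which the bonds change, the electronic energy at B3LYP-D3(BJ)/def2-SVP in the gas phase stands at 7.2 kcal/mol below the minimum at the reactant end of the path; C1-N7 is 1.58 Å long (bond order 0.96).

The point at 99% of that stretch is not the path's end: its energy stands 5.3 kcal/mol above the minimum at the product end of the path. For the step as a whole you get a reaction energy of -12.5 kcal/mol in electronic energy between the minima at the two ends of the path at B3LYP-D3(BJ)/def2-SVP in the gas phase.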